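`CCC[C:9]1=[C:7](C(F)(F)F)[C@H:4]2CC[C@@H:6]1[C:3]2=[O:1]>>CCC[C:9]1=[CH:6]CC[CH:4]=[C:7]1C(F)(F)F.[C-:3]#[O+:1]`

`CCO[C:9]1=[C:7](C(F)(F)F)[C@@H:4]2CC[C@H:6]1[C:3]2=[O:1]>>CCO[C:9]1=[CH:6]CC[CH:4]=[C:7]1C(F)(F)F.[C-:3]#[O+:1]`

The pair shown is made of two reactions of a single class: from left to right as drawn, a cheletropic loss of carbon monoxide from a cyclic ketone to a diene each time.

The propyl member and the ethoxy member share the same skeleton on the left-hand side: a bridged ketone, with a six-membered carbon ring spanned by one carbonyl carbon and a trifluoromethyl group on the ring's double bond. The right-hand side of each holds two separate molecules: a six-membered ring with two double bonds, and carbon monoxide. Reading across the drawing, the carbonyl bridge is gone from the ring. C4-C3 breaks, and C6-C3 breaks in the same step. C3 and O1 stand on the right-hand side as carbon monoxide, with C3-O1 drawn as a double bond on the left-hand side and as a triple bond on the right-hand side. In the ring, C7-C9 drops to a single bond. C4-C7 rises to a double bond, and C9-C6 rises to a double bond as well. One group separates the two reactions: the propyl member has a propyl group on C9, and the ethoxy member has an ethoxy group, bonded through its oxygen, on that same atom. C9 is itself an atom whose bonds change. On the left-hand side the group stands on the double bond C7-C9, next to C6. On the right-hand side it stands on the double bond C9-C6, next to C7, the carbon with the trifluoromethyl group.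

At neither level is a structure relaxed again: reactants and products stand as optimised at B3LYP-D3(BJ)/def2-SVP; the four reaction energies are electronic energies, computed for the gas phase; both reaction energies are defined alike: the difference between the separate, relaxed molecules of the two sides, with the left-hand side subtracted; lower means more negative or less positive, and a lower member is named only where the two differ by more than 1.0 kcal/mol. Taken at M06-2X/def2-TZVP, the reaction energy is 6.2 kcal/mol in the propyl member's case and 3.3 kcal/mol in the ethoxy member's; the ethoxy member's reaction energy is the lower of the two, by 2.9 kcal/mol. The reaction energies at ωB97M-V/def2-TZVP are 8.9 kcal/mol (the propyl member) and 6.1 kcal/mol (the ethoxy member); the two differ by 2.8 kcal/mol, with the ethoxy member the lower. The difference, the ethoxy member's reaction energy less the propyl member's, is what a formal exchange would cost or give: the ethoxy member's reaction forwards together with the propyl member's backwards. From M06-2X/def2-TZVP to ωB97M-V/def2-TZVP, +2.7 kcal/mol is the shift of the propyl member's reaction energy and +2.8 kcal/mol that of the ethoxy member's; the difference reads -2.9 kcal/mol at M06-2X/def2-TZVP and -2.8 kcal/mol at ωB97M-V/def2-TZVP and so changes by 0.1 kcal/mol. From 264 reactions of this class 320 pairs were formed and counted: the median sizes are 1.8 kcal/mol for the shift of a reaction energy and 0.3 kcal/mol for the change of a difference; in eight pairs out of ten the change stays at 0.5 kcal/mol or less; 173 pairs can be ranked at M06-2X/def2-TZVP, and at ωB97M-V/def2-TZVP the ranking is unchanged in 154, reversed in none and lost, as too close, in 19; that count includes this pair. Looking ahead to the next pair of this class, estimate the difference at ωB97M-V/def2-TZVP by the one at M06-2X/def2-TZVP; eight times out of ten the two lie within 0.5 kcal/mol; the ranking is kept in 154 of 173 ranked pairs; the 0.3 kcal/mol of a difference compares with 1.8 kcal/mol for a reaction energy on its own: at least double; the 0.5 kcal/mol reflects how the differences scatter, not how accurate either level is. For this pair the rule is off by 0.1 kcal/mol, a miss within the 0.5 kcal/mol that covers eight pairs in ten; the ranking is the same both times: the ethoxy member lies lower at M06-2X/def2-TZVP and at ωB97M-V/def2-TZVP.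

How often such an estimate holds was counted on some computed cases of the class; for further cases it may hold less often.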